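In `CCC(=O)[N-:2][N+:7](C)=[CH2:3].C[C:4]#[C:8]C(F)(F)F>>CCC(=O)[N:2]1[N:7](C)[CH2:3][C:4](C)=[C:8]1C(F)(F)F` you have two bonds to make, C3-C4 and N2-C8. The step drawn here, read from left to right, is a 1,3-dipolar cycloaddition of an azomethine imine to an alkyne. Start with the azomethine imine, `CCC(=O)[N-:2][N+:7](C)=[CH2:3]`, and read along its three reacting atoms. C3 is a methylene end, carrying two hydrogens and joined to N7 by a double bond. N7 carries the formal positive charge and a methyl group. N2, bonded to N7, carries the formal negative charge and is joined to the carbonyl carbon of a propanoyl group. And the other partner? The alkyne `C[C:4]#[C:8]C(F)(F)F` has its triple bond between C4 and C8, and neither of these carbons carries a hydrogen. Which end of the alkyne goes where? C3 meets C4, the carbon bearing the methyl group, and N2 meets C8, the carbon bearing the trifluoromethyl group. Now, what do you have to break? No pair of atoms comes apart here. C3-N7 drops to a single bond, and C4-C8, a triple bond in the alkyne, is a double bond in the product. What do you have in the end? You have a five-membered ring in which neither nitrogen carries a formal charge. The zero of every barrier is the separated molecules; the geometries are those optimised in the gas phase, and a solvent model enters by single-point energies on them; all barriers rest on electronic energies from B3LYP-D3(BJ)/def2-SVP. For this step a barrier of 8.7 kcal/mol in a conductor-like polarizable continuum model of acetonitrile stands beside one of 8.1 kcal/mol in the SMD (solvation model based on density) continuum model of acetonitrile; that makes a shift of -0.6 kcal/mol. In the class as counted, 207 steps, the shifts centre on a median of -0.7 kcal/mol, with eight of ten inside -1.3 kcal/mol to -0.3 kcal/mol; this step belongs to those counted and lies within that span. For a further step that belongs to this class, take 0.7 kcal/mol off its barrier in the conductor-like model of acetonitrile to estimate the one in the SMD model of acetonitrile, in most cases within 0.6 kcal/mol, the farthest that the span runs from its median; the margin is on the shift alone, not on how true either model is; at 0.6 kcal/mol the margin is over half of the median's 0.7 kcal/mol: the rule says which way the barrier shifts rather than how far. For the step at hand, 8.7 kcal/mol less 0.7 kcal/mol gives 8.0 kcal/mol; computed in the SMD model of acetonitrile, the barrier is 8.1 kcal/mol, a distance of 0.1 kcal/mol, inside the margin; without the 0.7 kcal/mol of the rule the gap is 0.6 kcal/mol.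

How often such an estimate holds was counted on some computed cases of the class; for further cases it may hold less often.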